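What happens to the bonds in this reaction, and how high is its barrier: `CCO[C:1]1=[C:7](C)[N:8](C)[C:5](=[O:2])[C:3]1=[O:10]>>CCO[C:1](/[C:7](C)=[N:8]/C)=[C:3]=[O:10].[C-:5]#[O+:2]`?

As drawn, from left to right, this step is a loss of carbon monoxide from a pyrrole-2,3-dione to an imidoylketene.

Two bonds have to break, N8-C5 and C5-C3, and none has to form. Both belong to the five-membered ring of the reactant `CCO[C:1]1=[C:7](C)[N:8](C)[C:5](=[O:2])[C:3]1=[O:10]`, whose ring atoms run N8, C5, C3, C1, C7. C5 is a carbonyl carbon, doubly bonded to O2, and it stands between N8 and C3. C3 is a second carbonyl carbon, doubly bonded to O10. C1 bears the ethoxy group, while C7 and N8 each bear a methyl group. C1 and C7 share the ring's carbon-carbon double bond. C5 leaves with O2 as `[C-:5]#[O+:2]`, and C5-O2 rises to a triple bond, drawn with a negative formal charge on C5 and a positive one on O2. The ring opens into the chain of `CCO[C:1](=[C:3]=[O:10])/[C:7](C)=[N:8]/C`. C1-C7 drops to a single bond. N8-C7 rises to a double bond, which makes the imine end of the chain. C3-C1 rises to a double bond, which makes the ketene unit, with O10 on C3.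

The structures are the gas-phase ones throughout, and a solvent model is laid on them in single-point calculations; a barrier is counted from the reactant at its lowest located minimum; the barriers told here are electronic energies, all at B3LYP-D3(BJ)/def2-SVP.

This step has a barrier of 57.8 kcal/mol in a conductor-like polarizable continuum model of acetonitrile and one of 59.3 kcal/mol in the SMD (solvation model based on density) continuum model of acetonitrile: a change of +1.5 kcal/mol.

In the class as counted, 245 steps, a median shift of +1.6 kcal/mol is found, and a span of +1.3 kcal/mol to +1.9 kcal/mol for eight of ten; this step belongs to those counted and lies within that span.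

As for a further step of this class, its barrier in the conductor-like model of acetonitrile plus 1.6 kcal/mol stands for the one in the SMD model of acetonitrile, the margin being 0.3 kcal/mol (so far does the span reach from its median); what the margin covers is the shift's spread among the counted steps, not a model's error.

Worked through for this step, 57.8 kcal/mol plus 1.6 kcal/mol equals 59.4 kcal/mol; the barrier computed in the SMD model of acetonitrile is 59.3 kcal/mol, so that 0.1 kcal/mol lies between the two, inside the margin; with nothing added the gap would be 1.5 kcal/mol.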